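`CC(=O)[N-:3][N+:9](C)=[CH2:4].O=C[CH:6]=[CH2:8]`

Two new bonds have to be made here: C4-C6 forms and N3-C8 forms, and no bond is broken outright. The three-atom partner is `CC(=O)[N-:3][N+:9](C)=[CH2:4]`, where the negatively charged N3 carries an acetyl group and the positively charged N9 carries a methyl group and the methylene end C4. The other partner is `O=C[CH:6]=[CH2:8]`, with the aldehyde group on C6 and a free methylene end at C8. As the ring closes, C4-N9 drops to a single bond, and C6-C8 drops to a single bond as well. The product `CC(=O)[N:3]1[N:9](C)[CH2:4][C@H:6](C=O)[CH2:8]1` is a five-membered ring as drawn, with the two nitrogen atoms side by side and the aldehyde group on C6. The saddle point located for this step has the exo shape, with the aldehyde carbonyl group s-trans to the reacting C6-C8 double bond. Its geometry, and the geometries of the minima on both sides, were optimised at B3LYP-D3(BJ)/def2-SVP, and every other level named below is a single point on those structures.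

What does a chemist who reads one barrier for this step in a paper need to ask? How far does that number depend on the level printed next to it? Which way does each change of level push it, and by how much?

A word on bookkeeping comes before any energy: what follows is electronic energy at B3LYP-D3(BJ)/def2-SVP in the gas phase wherever nothing else is named, with each barrier counted from the separated molecules.

The shifts are taken in turn, starting from the geometry's own level. Going from B3LYP-D3(BJ)/def2-SVP to B3LYP/6-31G(d)//B3LYP-D3(BJ)/def2-SVP, in electronic energy in the gas phase, raises the barrier, counted from the separated molecules, by 8.6 kcal/mol. With the dispersion-corrected variant in that same basis set, going from B3LYP-D3(BJ)/def2-SVP to B3LYP-D3(BJ)/6-31G(d)//B3LYP-D3(BJ)/def2-SVP, in electronic energy in the gas phase, moves the barrier, counted from the separated molecules, by 0.4 kcal/mol, which counts as about the same. Next in line, going from B3LYP-D3(BJ)/def2-SVP to PBE0-D3(BJ)/def2-TZVP//B3LYP-D3(BJ)/def2-SVP, in electronic energy in the gas phase, raises the barrier, counted from the separated molecules, by 1.5 kcal/mol. For the remaining level, going from B3LYP-D3(BJ)/def2-SVP to ωB97X-D/def2-SVP//B3LYP-D3(BJ)/def2-SVP, in electronic energy in the gas phase, raises the barrier, counted from the separated molecules, by 2.3 kcal/mol.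

How high, then, is the climb itself at each level? For this exo saddle point, keeping the structures of the saddle point and of the minima on both sides as B3LYP-D3(BJ)/def2-SVP gave them, the barrier in electronic energy above the separated molecules in the gas phase is 1.6 kcal/mol at B3LYP-D3(BJ)/def2-SVP, 10.2 kcal/mol at B3LYP/6-31G(d), 1.9 kcal/mol at B3LYP-D3(BJ)/6-31G(d), 3.1 kcal/mol at PBE0-D3(BJ)/def2-TZVP and 3.9 kcal/mol at ωB97X-D/def2-SVP.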